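`O=C(C(F)(F)F)[C:1]1=[CH:10][C@H:7]2[CH:9]=[CH:2][C@@H:11]1[CH2:8][CH2:3]2`

The trifluoroacetyl group sits on C1, an alkene carbon of a bicyclic hydrocarbon core, in the reaction `O=C(C(F)(F)F)[C:1]1=[CH:10][C@H:7]2[CH:9]=[CH:2][C@@H:11]1[CH2:8][CH2:3]2>>O=C(C(F)(F)F)[c:1]1[cH:10][cH:7][cH:9][cH:2][cH:11]1.[CH2:8]=[CH2:3]`. C1 is double-bonded to C10, which carries one hydrogen, and C10 is bonded to the bridgehead C7. C1 is also bonded to the other bridgehead, C11. The second alkene, C2-C9, carries only hydrogens and joins C7 to C11 through a second path, with C9 on C7 and C2 on C11. The third bridge is saturated: the methylene carbons C3 and C8 link the same two bridgeheads, with C3 on C7 and C8 on C11. The skeleton is thus three two-carbon bridges between C7 and C11, and each bridgehead holds one hydrogen. The atoms C1, C10, C7, C9, C2 and C11 form a six-membered ring that already holds two double bonds, and C7 and C11 stand opposite each other in it. C1 is the ring neighbour of C11, and C10 is the ring neighbour of C7, so the substituted alkene lies directly beside both bridgeheads. Cutting C7-C3 and C11-C8 frees the saturated bridge as a two-carbon fragment: two bonds break, none forms, and C8-C3 rises to a double bond. The ring bonds C7-C10, C7-C9, C1-C11 and C11-C2, all single as drawn, gain double-bond character, while the drawn double bonds C10-C1 and C2-C9 give up part of theirs. The ring thereby becomes the benzene ring of the ketone `O=C([c:1]1[cH:10][cH:7][cH:9][cH:2][cH:11]1)C(F)(F)F`, with the trifluoroacetyl group still on C1, and ethylene, `C=C`, is the second product. The carbonyl group and the trifluoromethyl group take part in none of these bond changes. Read backwards, the step is a Diels-Alder addition of ethylene across the ring. What remains is the height of its barrier.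

Energies are electronic, at B3LYP-D3(BJ)/def2-SVP; the barrier is counted from the minimum at the reactant end of the path; each number in a solvent rests on single points at the gas-phase geometries and is set against the gas phase; 0.5 kcal/mol or less counts as about the same. The calculation finds for this step a barrier of 29.0 kcal/mol in the gas phase. For acetonitrile, the conductor-like model lowers the barrier by 0.5 kcal/mol; SMD raises it by 0.1 kcal/mol: both count as about the same as in the gas phase. For toluene, the conductor-like model lowers the barrier by 0.3 kcal/mol; SMD raises it by 0.5 kcal/mol: both count as about the same as in the gas phase. Acetonitrile and toluene leave the barrier about where the other does, 0.2 kcal/mol apart, both in the conductor-like model. Charges are IAO charges. The labelled atoms are the ring carbons C1, C2, C9 and C10, the bridgeheads C7 and C11 and the methylene carbons C3 and C8; at them C7-C3 and C11-C8 break, C8-C3 rises to a double bond, and the six ring bonds change their order. At the transition state the labelled atoms bear about as much charge, signs aside, as at the reactant end of the path. Of every 100 steps computed alike whose labelled atoms bear about as much charge, signs aside, at the transition state, acetonitrile in the conductor-like model lowers the barrier in 51, leaves it about the same in 33 and raises it in 16: this step is one of the 33 with about the same barrier; in SMD acetonitrile leaves this step's barrier about the same.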